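Start with the groups that sit on the reacting atoms, and keep the drawing in front of you: `C/[C:9](O)=[N:8]/[C:2](O)=[CH2:7]>>C[C:9]1(O)[N:8]=[C:2](O)[CH2:7]1`. What do you see at the two carbons that carry oxygen? C9 bears a methyl group and a hydroxyl group, C2 bears a hydroxyl group, and N8 stands between them with no hydrogen on it. A class here gathers steps in which the same bonds change; in this step a carbon-carbon bond forms, a carbon-nitrogen single bond becomes a double bond, a carbon-carbon double bond becomes a single bond and a carbon-nitrogen double bond becomes a single bond; its fellow members are steps that start from one molecule, from a public data set, recomputed here. The sorting looks at the changing bonds and at which of them share an atom, at nothing beyond in the molecule; the members hold up to 10 non-hydrogen atoms. Now look again at your reactant, `[CH2:7]=[C:2](O)/[N:8]=[C:9](/C)O`: where are its two ends? One end is C9, double-bonded to N8. The other is C7, a methylene carbon double-bonded to C2. A single bond joins N8 to C2 in the middle of the chain. What has to happen for the two ends to meet? C9-C7 forms, a new bond between the carbon with the methyl group and the methylene carbon. C2-C7 drops to a single bond. C2-N8 rises to a double bond. C9-N8 drops to a single bond. And what is new in `C[C:9]1(O)[CH2:7][C:2](O)=[N:8]1`? You get a four-membered ring, and C9 now has four single bonds: to the methyl group, the hydroxyl group, N8 and C7. Gas phase, electronic energies, barriers from the minimum at the reactant end of the path; the geometries come from B3LYP-D3(BJ)/def2-SVP. From B3LYP-D3(BJ)/def2-SVP to ωB97M-V/def2-TZVP this step's barrier goes from 46.2 kcal/mol to 45.4 kcal/mol: by -0.8 kcal/mol. Eight of ten of the 289 steps of its class computed alike show a move between -3.4 kcal/mol and +0.7 kcal/mol, with a median of -0.8 kcal/mol: this step lies inside that span. The class moves by -0.8 kcal/mol in the median, by less than its allowance; on a single step the median may help or not; what carries over to a next step computed alike is the barrier at B3LYP-D3(BJ)/def2-SVP plus the class's median, with an allowance of 2.6 kcal/mol, as an estimate of the barrier at ωB97M-V/def2-TZVP: of the steps counted, eight of ten or more bear that out. This step's own barriers, 46.2 kcal/mol at B3LYP-D3(BJ)/def2-SVP and 45.4 kcal/mol at ωB97M-V/def2-TZVP, differ by 0.8 kcal/mol; the class's median added gives a sum of 45.4 kcal/mol, 0.0 kcal/mol away: within the allowance. The 289 steps counted include this step.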